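Let us put the drawing on the board: `C(CCC(=O)N(C[CH:4]=[CH2:6])c1n[nH]c([c:3]1)-c1ccco1)C(=O)O>>C(N1c2[c:3]([CH2:6][CH:4]C1)c(-c1ccco1)[nH]n2)(=O)CCCC(=O)O`. C3 is a ring carbon of the pyrazole, and in the reactant it carries the radical. One neighbour of C3 bears the furan ring. The other neighbour bears the amide nitrogen, and that nitrogen holds two arms: the acyl chain that finishes in a carboxylic acid group, and the allyl group. In the allyl group, C4 is the inner alkene carbon and C6 is the terminal methylene carbon. C6-C3 forms, and C6-C4 drops to a single bond. In the product the radical sits on C4.

As drawn, the step is a six-membered ring closure by an aryl radical on an allyl group.

From the structures one would expect a small intrinsic barrier, since an aryl-type radical should be very reactive and turning an alkene pi bond into a carbon-carbon sigma bond should release much energy. The forecaster reasoned that the short tether would push the barrier up. It also thought that the amide nitrogen would limit the freedom of the allyl arm. It expected an early transition state with a long forming bond. The forecaster argued that the tether would compress the approach and shorten that bond slightly.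

Now the transition state: how long is the forming bond there? The optimised structure has C6-C3 at 2.46 Å at the saddle point. The guess of 2.28 Å for C6-C3 ended up 0.18 Å too short. Set beside that, we have C6-C3 of length 1.49 Å at the path's end. For the alkene carbons, the three structures give C6-C4 at 1.32 Å at the reactant end of the path, C6-C4 at 1.34 Å at the saddle point and C6-C4 at 1.49 Å at the path's product end.

How high is the climb? Values are gas-phase electronic energy, measured from the reactant-side minimum. A neural network potential named OrbMol v2 produced both energies and geometries. For this step the computation yields a barrier that comes to 2.5 kcal/mol. The blind forecast of 7.5 kcal/mol for the barrier ended up 5.0 kcal/mol too high. And for the overall energy change of the step, we have a -47.6 kcal/mol reaction energy from the first minimum to the last. One starting conformer lies behind the barrier. The potential mimics ωB97M-V/def2-TZVPD.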